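Both paths start from the same pair of molecules, `c1ccc([C:6]#[N+:9][S-:3])cc1` and the diene `C=CC[CH:1]=[CH2:4]`, and they differ only in which way round the two meet. The sulfur-bearing molecule is a chain of three atoms on a phenyl ring: C6 carries the ring, N9 sits in the middle with a formal positive charge, and S3 closes the chain with a formal negative charge. The diene has two identical alkene units joined through one methylene group, and one of these units reacts. In that unit C4 is the bare methylene end and C1 is the substituted carbon, the one holding the allyl chain.

Each path makes two new bonds. On the substituted carbon at carbon path, drawn as `c1ccc([C:6]#[N+:9][S-:3])cc1.C=CC[CH:1]=[CH2:4]>>C=CC[C@H:1]1[C:6](c2ccccc2)=[N:9][S:3][CH2:4]1`, C6-C1 forms and S3-C4 forms. On the substituted carbon at sulfur path, drawn as `c1ccc([C:6]#[N+:9][S-:3])cc1.C=CC[CH:1]=[CH2:4]>>C=CC[C@@H:1]1[S:3][N:9]=[C:6](c2ccccc2)[CH2:4]1`, C6-C4 forms and S3-C1 forms. In both, C1-C4 drops to a single bond, and C6-N9 is drawn triple at the start and double at the end. N9 stays bonded to C6 and S3 throughout, and the phenyl ring stays on C6. The products are `C=CC[C@@H:1]1[CH2:4][S:3][N:9]=[C:6]1c1ccccc1` and `C=CC[C@H:1]1[CH2:4][C:6](c2ccccc2)=[N:9][S:3]1`, two five-membered rings carrying the same phenyl and allyl groups. C1 has C6 and C4 as ring neighbours in one product, S3 and C4 in the other. To a chemist these are two different compounds, and three matters are open. What does each transition state look like? How high is each barrier? What sets the two transition states apart?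

By bond order is meant the Wiberg bond order in the IAO basis, by charge the IAO charge, at B3LYP-D3(BJ)/def2-SVP. Start with the bonds to the substituted carbon and the methylene end as the first orientation pairs them. The calculation finds C6-C1 at 2.27 Å and S3-C4 at 2.70 Å at the transition state of the substituted carbon at carbon path. Swap the alkene ends and the same question goes to the second pair of new bonds. The optimised structure there has C6-C4 at 2.26 Å and S3-C1 at 2.80 Å at the transition state of the substituted carbon at sulfur path.

How high do the two barriers stand? Here the level is ωB97M-V/def2-TZVP//B3LYP-D3(BJ)/def2-SVP in the gas phase, energies are told in electronic energy and a barrier is measured from the separated molecules, save where something else is named. Set side by side, the barrier in electronic energy above the separated molecules at ωB97M-V/def2-TZVP//B3LYP-D3(BJ)/def2-SVP in the gas phase on the substituted carbon at carbon path, 9.4 kcal/mol, and that on the substituted carbon at sulfur path, 9.4 kcal/mol, are about the same. Put as a gap, the barrier in electronic energy above the separated molecules at ωB97M-V/def2-TZVP//B3LYP-D3(BJ)/def2-SVP in the gas phase of the substituted carbon at sulfur path and that of the substituted carbon at carbon path lie 0.0 kcal/mol apart, which counts as about the same. On the choice between the two rings, the substituted carbon at sulfur path and the substituted carbon at carbon path lie too close to name a winner.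

Where does each transition state stand along its path? The transition state is early in both paths. How do the two new bonds of the carbon-to-carbon orientation compare in progress? At the transition state of the substituted carbon at carbon path, C6-C1 and S3-C4 are about equally far along.

Now the charges, atom by atom. C6 bears the phenyl ring in both paths. The charge on C6 at the transition state of the substituted carbon at carbon path, 0.10 e, and that at the transition state of the substituted carbon at sulfur path, 0.11 e, are about the same. S3 takes on a new partner in each path, C4 in one and C1 in the other. The charge on S3 at the transition state of the substituted carbon at sulfur path, 0.01 e, is more negative than that at the transition state of the substituted carbon at carbon path, 0.04 e. The alkene carbons carry charges too. The calculation puts there C1 with a charge of -0.15 e at the transition state of the substituted carbon at carbon path and C4 with a charge of -0.28 e. Across the fork, the same two carbons appear as C4 with a charge of -0.32 e at the transition state of the substituted carbon at sulfur path and C1 with a charge of -0.11 e.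

Where do the two paths end up? The reaction energy in electronic energy between the separate, relaxed molecules of the two sides at ωB97M-V/def2-TZVP//B3LYP-D3(BJ)/def2-SVP in the gas phase on the substituted carbon at sulfur path, -54.1 kcal/mol, is lower than that on the substituted carbon at carbon path, -52.8 kcal/mol. One more comparison remains for the two barriers. The barrier in electronic energy above the separated molecules at B3LYP-D3(BJ)/def2-SVP in the gas phase on the substituted carbon at carbon path, 4.9 kcal/mol, and that on the substituted carbon at sulfur path, 4.7 kcal/mol, are about the same.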